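Two bonds have to be made in `N#CC/[CH:7]=[S+:8]/[O-:1].COC(=O)[C:9]#[C:6]C(F)(F)F>>COC(=O)[C:9]1=[C:6](C(F)(F)F)[O:1][S:8][C@@H:7]1CC#N`: C7-C9 and O1-C6. No bond breaks outright: C7-S8 drops to a single bond, C9-C6 drops to a double bond, and S8-O1 is drawn single on both sides.

Read the left side atom by atom. C7 carries one hydrogen and the cyanomethyl group, and it is doubly bonded to S8. S8 bears a formal positive charge. O1 bears a formal negative charge and is bonded to S8 alone. In the second reactant, C9 carries the ester group, C6 carries the trifluoromethyl group, and the two carbons are joined by a triple bond. The new bonds pair the ends of these two units: C7 bonds to C9, the carbon with the ester group, and O1 bonds to C6, the carbon with the trifluoromethyl group.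

On the right side, the three atoms O1, S8 and C7 and the two atoms C9 and C6 stand in one five-membered ring, in the sequence C9, C6, O1, S8, C7 and back to C9. The formal charges are gone: S8 and O1 are neutral as drawn. S8 has two single bonds, to C7 and O1, and O1 has two single bonds, to S8 and C6. C7 has four single bonds, to hydrogen, to the cyanomethyl carbon, to S8 and to C9, and it is drawn as a stereocentre. C9-C6 is the one double bond of the ring. The cyano group, the ester group and the trifluoromethyl group are unchanged as drawn.

At the saddle point of this step the reacting atoms form a ring of five atoms. How high does this saddle point lie?

Energies are electronic, at B3LYP-D3(BJ)/def2-SVP; the barrier is counted from the complex of the two partners; each number in a solvent rests on single points at the gas-phase geometries and is set against the gas phase; 0.5 kcal/mol or less counts as about the same. The calculation gives this step a barrier of 13.8 kcal/mol in the gas phase. In acetonitrile the conductor-like model lowers the barrier by 0.7 kcal/mol and SMD lowers it by 1.1 kcal/mol. In toluene the conductor-like model lowers the barrier by 0.4 kcal/mol and SMD lowers it by 0.4 kcal/mol: both count as about the same as in the gas phase. Between the two solvents in the conductor-like model the barrier differs by 0.3 kcal/mol, which counts as about the same. The charges are IAO charges. The labelled atoms are O1, S8 and C7 of the first reactant and C9 and C6 of the second: at them C7-C9 and O1-C6 form, C7-S8 drops to a single bond, C9-C6 drops to a double bond, and S8-O1 is drawn single on both sides. The labelled atoms bear 0.36 e less charge, whatever its sign, at the transition state than at the reactant end of the path. Take 100 steps computed alike whose labelled atoms bear over 0.10 e less charge, signs aside, at the transition state: acetonitrile in the conductor-like model lowers the barrier in 31 of them, leaves it about the same in 35 and raises it in 34; this step is among the 31 with the lower barrier; in SMD acetonitrile lowers this step's barrier.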